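`N#[C:9][C@H:6](O)/[CH:5]=[N:7]/N`

Look at the reactant as drawn, and start with the two carbons in the middle of the chain. C6 carries a hydrogen, a hydroxyl group and a cyano group, whose carbon is C9, and it is bonded to C5. C5 carries one hydrogen and stands in a double bond to N7, and N7 in turn carries an amino group. Here is the reaction you are going to follow: `N#[C:9][C@H:6](O)/[CH:5]=[N:7]/N>>N#[C:9][N:7](N)/[CH:5]=[CH:6]/O`. Now compare the two sides atom by atom. The hydroxyl group stays on C6 and the amino group stays on N7, and the triple bond of the cyano group is drawn on both sides. The cyano group itself has changed its place: you find it on N7 in the product. So N7-C9 forms and C6-C9 breaks. You can also read off the drawing that C6-C5 rises to a double bond and that C5-N7 drops to a single bond. That gives you four atoms to watch, C9, C6, C5 and N7, and at the transition state these reacting atoms form a ring of four atoms. You want two answers from this path: where the transition state lies, and how high the barrier is.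

For the numbers to come, barriers are counted from the minimum at the reactant end of the path; unless something else is named they are given in electronic energy, in the gas phase, at B3LYP-D3(BJ)/def2-SVP. Charges are IAO charges and bond orders are Wiberg bond orders in the IAO basis.

Now take the path from the reactant end, and keep your eye on C9 and its two partners, C6 and N7. 48% into the stretch of the path in which the bonds change, the electronic energy at B3LYP-D3(BJ)/def2-SVP in the gas phase stands at 58.9 kcal/mol above the minimum at the reactant end of the path; N7-C9 is 1.68 Å long (bond order 0.51), C6-C9 is 1.74 Å long (0.75).

Where does the transition state lie? The transition state comes at 66% of the stretch of the path in which the bonds change. Is that early or late? Judged by how far the bond changes have come, the transition state is late. And how high is it? The calculation gives a barrier in electronic energy above the minimum at the reactant end of the path at B3LYP-D3(BJ)/def2-SVP in the gas phase that comes to 65.8 kcal/mol. Beside it stands a barrier in electronic energy above the minimum at the reactant end of the path at ωB97M-V/def2-TZVP//B3LYP-D3(BJ)/def2-SVP in the gas phase that comes to 70.2 kcal/mol. The path runs in one stage.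

Keep your eye on N7-C9 and C6-C9. 75% into the stretch of the path in which the bonds change, the electronic energy at B3LYP-D3(BJ)/def2-SVP in the gas phase stands at 63.3 kcal/mol above the minimum at the reactant end of the path; N7-C9 is 1.47 Å long (bond order 0.95), C6-C9 is 1.98 Å long (0.33). The point at 75% of that stretch is not the path's end: its energy stands 52.5 kcal/mol above the minimum at the product end of the path. Last comes a reaction energy in electronic energy between the minima at the two ends of the path at B3LYP-D3(BJ)/def2-SVP in the gas phase that comes to 10.8 kcal/mol.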